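`CC(=O)O[C:9](=[CH2:1])[N-:4][N+:2]#[C:5]c1ccccc1>>CC(=O)O[C:9]1=[N:4][N:2]=[C:5](c2ccccc2)[CH2:1]1`

`FC(F)[C:9](=[CH2:1])[N-:4][N+:2]#[C:5]c1ccccc1>>FC(F)[C:9]1=[N:4][N:2]=[C:5](c2ccccc2)[CH2:1]1`

The two reactions drawn here belong to one class: read from left to right, each is a 1,5-electrocyclisation of an N-vinyl nitrile imine.

The acetoxy member and the difluoromethyl member share one reacting chain. A methylene end, C1, is double-bonded to C9; C9 is singly bonded to N4, which carries the formal negative charge; N4 is bonded to N2, which carries the formal positive charge; and N2 is triple-bonded to C5, which bears a phenyl group. Both reactions do the same thing to this chain. Its two ends meet: C5-C1 forms, and that is the one new bond. No bond breaks as drawn. In the same step C9-C1 drops to a single bond, N4-C9 rises to a double bond, and C5-N2 drops from a triple to a double bond. The nitrogen-nitrogen bond is drawn single on both sides, and the formal charges are gone in the products.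

The one group that is changed sits on C9. In the acetoxy member it is an acetoxy group, joined to C9 through oxygen; in the difluoromethyl member it is a difluoromethyl group, joined to C9 through a carbon that carries two fluorines. C9 takes on no new neighbour and loses none, but its bonds to N4 and C1 both change order, and it stands next to C1, one end of the new bond.

Each product is a neutral five-membered ring of three carbons and two adjacent nitrogens. Around the ring come the phenyl group on one carbon, a methylene group next, and the changed group on the carbon beyond.

Both members' barriers are counted from the reactant at its lowest located minimum; which barrier is the lower is said only for gaps over 1.0 kcal/mol; the barriers are told at B3LYP-D3(BJ)/def2-SVP, in the gas phase, all of them; the geometries come from B3LYP-D3(BJ)/def2-SVP for both kinds of energy, the harmonic frequencies from the same level; the zero-point-corrected energy is the electronic energy plus the zero-point energy of the harmonic vibrations.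

In electronic energy, the acetoxy member has a barrier of 19.3 kcal/mol and the difluoromethyl member one of 18.2 kcal/mol; the gap is 1.1 kcal/mol, and the lower barrier is the difluoromethyl member's.

In the zero-point-corrected energy one finds a barrier of 18.5 kcal/mol for the acetoxy member and of 17.6 kcal/mol for the difluoromethyl member: 0.9 kcal/mol apart, and so too close to call.

The acetoxy member's barrier moves by -0.8 kcal/mol from electronic energy to the zero-point-corrected energy, the difluoromethyl member's by -0.6 kcal/mol: the gap (the difluoromethyl member's barrier less the acetoxy member's) goes from -1.1 kcal/mol to -0.9 kcal/mol and so moves by 0.2 kcal/mol.

With 86 pairs of 59 reactions of this class counted, by size, the median move is 0.6 kcal/mol for a barrier and 0.1 kcal/mol for a gap, and eight gaps of ten move by 0.1 kcal/mol or less; of the 41 pairs whose gap is called in electronic energy, the order is kept in the zero-point-corrected energy by 36, turned round by none and too close to call for 5; this pair is one of those counted.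

Should a further pair of this class come up, the gap in electronic energy stands for the gap in the zero-point-corrected energy, give or take 0.1 kcal/mol in eight cases of ten; the barriers themselves move at least twice as far: 0.6 kcal/mol in the median against 0.1 kcal/mol; how true the harmonic treatment is lies outside these numbers.

Here the gap moves by 0.2 kcal/mol and so lies beyond the 0.1 kcal/mol that eight of ten keep; the difluoromethyl member has the lower barrier in electronic energy; in the zero-point-corrected energy the two are too close to call.

How often such an estimate holds was counted on some computed cases of the class; for further cases it may hold less often.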